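Bonds to make and break in `C/[N:7]=[C:4](\c1ccc(Cl)cc1)[O:6][c:2]1ccccc1>>C[N:7]([C:4](c1ccc(Cl)cc1)=[O:6])[c:2]1ccccc1`: C2-N7 forms and C2-O6 breaks. The step drawn here, read from left to right, is a Chapman rearrangement.

Reading the left side atom by atom. It is an imidate: the carbon C4 carries a double bond to N7, a single bond to O6 and a para-chlorophenyl group. N7 carries a methyl group and, apart from C4, nothing else. O6 sits between C4 and C2, and C2 is the ring carbon of an unsubstituted phenyl group, so the oxygen links that phenyl group to C4. The chlorine stands on the aryl group at C4, and none of its bonds is on the list of changes.

The right side is an amide, with the same atoms in a new arrangement. C4 still carries the para-chlorophenyl group, now with a double bond to O6 and a single bond to N7. N7 has three carbon neighbours: the methyl carbon, C4 and C2. O6 has one neighbour, C4.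

So the phenyl group travels from oxygen to nitrogen, attached through the same carbon on both sides: C2 swaps O6 for N7 as its partner. The bonding between the other atoms changes as well: O6-C4 rises to a double bond and C4-N7 drops to a single bond. That makes four bonds to follow, one that forms, one that breaks and two that change order, all in the same step. Both sides are neutral, with no formal charge on any atom, and one molecule goes to one molecule, with nothing gained or lost.

What sits at the reacting atoms, then. C2 bears the rest of its phenyl ring, and the two ring carbons next to it have a hydrogen each. N7 bears the methyl group. C4 bears the para-chlorophenyl group. O6 bears nothing beyond C2 and C4 on the left. The question to carry forward: at the saddle point, how far have C2-N7 and C2-O6 come, and where does that put this step among others of its class?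

Counted from the minimum at the reactant end of the path, the energies are electronic, at B3LYP-D3(BJ)/def2-SVP in the gas phase; how far a bond has come is measured by the share made of its change in Wiberg bond order from end to end of the path. This step's barrier is 39.6 kcal/mol and its reaction energy -17.6 kcal/mol. The saddle point has C2-N7 at 1.82 Å (bond order 0.51) and C2-O6 at 1.69 Å (bond order 0.58). On the mean the two forming and breaking bonds have come 46% of their way at the saddle point; the 111 steps of its class computed alike show a median of 46%, eight of ten between 45% and 47%: this step lies at that median. Up to a reaction energy of -18.7 kcal/mol, their median, these steps make up the more downhill half, with saddle points at a median of 46%; the other half at 46%: within a point of each other: in this class the two halves do not part; this step is of the less downhill half. Its class beside two others computed alike, in the order of their median reaction energies; each gives that median and the median of how far the bonds have come at the saddle points: 120 steps of the kind a 1,3-dipolar cycloaddition of a nitrile oxide to an alkyne: -76.2 kcal/mol, 18%; this step's own class, 111 steps: -18.7 kcal/mol, 46%; 82 steps of the kind a loss of dihydrogen from a cyclohexa-1,4-diene to an arene: -2.6 kcal/mol, 48%. Within one point of the median of this step's class: there lie eight of ten or more of its steps, and so much a next step of the class has to allow for.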